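Which bonds have to be made and broken, and between which labelled atoms, when you read this reaction from left to right: `CC(=O)c1ccc([C:7]#[N+:2][N-:4][C:9](C)=[O:6])cc1>>CC(=O)c1ccc(-[c:7]2[o:6][c:9](C)[n:4][n:2]2)cc1`? The step drawn here, read from left to right, is a ring closure of an N-acyl nitrile imine to a 1,3,4-oxadiazole.

What are you looking at on the left? You have an open chain on a benzene ring. C7 is bonded to that ring and joined by a triple bond to N2, which carries a formal positive charge. N2 is bonded to N4, which carries a formal negative charge. N4 is bonded to C9, the carbonyl carbon of an acetyl group, and C9 holds a methyl group and a double bond to O6. The benzene ring also carries a second acetyl group, para to C7.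

What has to be made? C7-O6 forms, and this new bond joins the two ends of the chain. What has to be broken? As drawn, no pair of bonded atoms comes apart. Now look at the multiple bonds. C7-N2 is triple on the left and double on the right, C9-O6 drops to a single bond, and N4-C9 rises to a double bond.

On the right you have a five-membered ring of O6, C7, N2, N4 and C9, with O6 between C7 and C9. C7 holds the benzene ring and C9 holds the methyl group. And the formal charges? The product as drawn carries none.

The structures are the gas-phase ones throughout, and a solvent model is laid on them in single-point calculations; every barrier is taken from the reactant at its lowest located minimum; the barriers told here are electronic energies, all at B3LYP-D3(BJ)/def2-SVP. This step's barrier stands at 6.0 kcal/mol in the gas phase and at 7.2 kcal/mol in a conductor-like polarizable continuum model of acetonitrile: a change of +1.2 kcal/mol. Looking at all 134 counted steps of this class, eight of ten shifts lie from +0.6 kcal/mol to +1.9 kcal/mol, around a median of +1.5 kcal/mol; this step, itself counted, lies within that span. Turning to a further step of this class, add 1.5 kcal/mol to its barrier in the gas phase to estimate the one in the conductor-like model of acetonitrile, in most cases within 0.9 kcal/mol, the farthest that the span runs from its median; the margin is as wide as the shift scatters in the class and says nothing of a model's accuracy; with 0.9 kcal/mol of margin on 1.5 kcal/mol, eight cases of ten share the sign of the shift, while its size runs from +0.6 kcal/mol to +1.9 kcal/mol. On the present step 6.0 kcal/mol plus 1.5 kcal/mol comes out at 7.5 kcal/mol; the calculation in the conductor-like model of acetonitrile gives 7.2 kcal/mol, a distance of 0.3 kcal/mol, inside the margin; without the 1.5 kcal/mol of the rule the gap is 1.2 kcal/mol.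

How often such an estimate holds was counted on some computed cases of the class; for further cases it may hold less often.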